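A: In `c1([c:3](c(C(C(C)C)=O)cc(C)c1OC(c1ccc([N+]([O-])=O)cc1)=O)[O-:8])Br.[Br:5][CH2:1]C=C>>C(c1[c:3]([O:8][CH2:1]C=C)c(c(c(c1)C)OC(c1ccc(cc1)[N+](=O)[O-])=O)Br)(=O)C(C)C.[Br-:5]` the bonds to be made and broken are O8-C1 and C1-Br5.

B: Where do the formal charges stand on the two sides?

A: In the substrate O8, attached to C3 of the ring, carries the negative charge; in the products Br5 carries it as bromide. The step is a substitution of halide by an aryloxide.

B: How high is the barrier for this step? And is that one number or several?

A: Fix the convention first: counting starts at the separate molecules, with gas-phase electronic energy, unless noted. The source of both geometries and energies is a neural network potential, OrbMol v2. The step shows a barrier of 8.6 kcal/mol, in electronic energy, above the isolated molecules. The path started from a single starting conformer.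

B: What happens when only the kind of energy is changed?

A: The next kind to look at is free energy, with low modes treated after Grimme. In that treatment each vibration's entropy lies between that of a harmonic oscillator and that of a free rotor, and the softer the vibration, the closer it comes to the rotor, while zero-point energy and enthalpy stay harmonic.

B: Where does that place the barrier?

A: In free energy (1 atm, 298 K, Grimme's treatment of low modes), the barrier from the isolated molecules is 13.1 kcal/mol above its value in electronic energy. The step now shows a barrier of 21.7 kcal/mol, in free energy, above the separate molecules.

B: Those two numbers share one zero. The substrate and the allyl bromide can also lie together as a pair, at a minimum of their own. What does the count give when it begins there?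

A: From the partners' complex the electronic barrier is 10.4 kcal/mol higher than from the separate molecules. The electronic figure for the same saddle point is a barrier of 19.0 kcal/mol, in electronic energy, above the two partners' complex.

B: And the free energy from that pair?

A: It comes to a barrier of 18.6 kcal/mol, in free energy, above the complex of the two partners. The potential approximates ωB97M-V with def2-TZVPD.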